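I look at the drawn structures before anything else. The reactant is `C/[N:2]=[N:7]/[CH2:6][NH:9]C`. N2 bears a methyl group and is double-bonded to N7. N7 is bonded to the methylene carbon C6. C6 bears the amino nitrogen N9, and N9 has one hydrogen and one methyl group. The product is `C[N:2]([N:7]=[CH2:6])[NH:9]C`. There N9 sits on N2, and C6 is a terminal methylene group.

I list the changes. N9-N2 forms. C6-N9 breaks. N7-N2 drops to a single bond. C6-N7 rises to a double bond. The methylamino group is on carbon in one picture and on nitrogen in the other. The atoms involved are N9, C6, N7 and N2, so the reacting atoms form a ring of four at the saddle point.

What would one expect from the structures alone? The forecaster reasoned that a four-centre shift of this kind is electronically unfavourable, so the barrier should be high. It thought that the lone pair on N9 would soften this by giving the approach to N2 some nucleophilic character. It reasoned that the product should lie close to the reactant in energy. The forecaster judged that the two methyl groups would help little. For the geometry, the forecaster argued that the break at carbon should be advanced before the weak nitrogen-nitrogen bond is worth forming. It expected C6-N9 to be stretched considerably, and it expected N9-N2 to be a little longer still. The forecaster concluded that C6-N9 would be the bond further from its reactant value.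

Now the saddle point itself. How long are the two bonds to N9? The calculation gives 1.63 Å for N9-N2 and 1.60 Å for C6-N9 at the transition state. On the forming bond: the forecast of 2.05 Å for N9-N2 came out 0.42 Å too long. On the breaking bond: the forecast of 2.00 Å for C6-N9 came out 0.40 Å too long.

Lengths alone do not tell me each bond's share of its change. I need bond orders, and a convention for them: bond orders are Wiberg bond orders in the IAO basis and charges are IAO charges, at B3LYP-D3(BJ)/def2-SVP on the data set's geometries. The calculation gives N9-N2 with a bond order of 0.81 at the transition state and C6-N9 with a bond order of 0.81. On how far each has come: N9-N2 has made 82% of its change in bond order, and C6-N9 has made 21% of its change in bond order. On the two changing bonds: the blind forecast that C6-N9 would be further along than N9-N2 at the transition state does not hold: N9-N2 is further along than C6-N9 at the transition state. The other two ring bonds I check as well, and the calculation gives C6-N7 with a bond order of 1.18 at the transition state and N7-N2 with a bond order of 1.07. Is charge piled up on the bridging nitrogen? The calculation gives N9 with a charge of -0.12 e and C6 with a charge of 0.00 e. Which side does the saddle point look like? As an average, on average the two forming and breaking bonds stand at 52% of their change in bond order, and the saddle point is central.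

Only now the energies. My convention: the level is B3LYP-D3/TZVP in the gas phase and the energies are given in electronic energy, unless something else is named; a barrier is counted from the reactant as the data set optimised it on its own. The RGD1 data set gives the energies, at B3LYP-D3/TZVP; ours, on the set's geometries, are the bond orders and charges, at B3LYP-D3(BJ)/def2-SVP; the set assigned the saddle point to this reaction with a trained classifier, and it reports no path followed from it at a DFT level. How high is the climb? The calculation gives a barrier of 82.0 kcal/mol in electronic energy at B3LYP-D3/TZVP in the gas phase (above the reactant as the data set optimised it on its own). On the barrier: the blind forecast of 40.0 kcal/mol for the barrier in electronic energy at B3LYP-D3/TZVP in the gas phase (above the reactant as the data set optimised it on its own) came out 42.0 kcal/mol too low. How do the two sides compare? The calculation gives a reaction energy of 16.9 kcal/mol in electronic energy at B3LYP-D3/TZVP in the gas phase (between the molecules of the two sides, each as the data set optimised it on its own). At this level the product lies further above the reactant than the forecaster expected. For the way back the calculation gives a 65.0 kcal/mol reverse barrier in electronic energy at B3LYP-D3/TZVP in the gas phase (above the product as the data set optimised it on its own).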